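`O=[S@@:9](c1cccc(F)c1)[O:7][CH2:8][C:6](Cl)=[CH2:2]`

We begin with the ring of five atoms in which the bonds change, S9, O7, C8, C6 and C2, and we put the whole step on the board: `O=[S@@:9](c1cccc(F)c1)[O:7][CH2:8][C:6](Cl)=[CH2:2]>>O=[S:9](c1cccc(F)c1)([CH2:2][C:6](Cl)=[CH2:8])=[O:7]`.

As drawn, from left to right, this step is a [2,3] rearrangement of an allyl sulfinate to an allyl sulfone.

Let us read the left side slowly. S9 carries the fluorinated benzene ring, a doubly bonded oxygen and O7. O7 is joined to the methylene carbon C8, and C8 to C6. C6 bears the chlorine and has a double bond to the terminal carbon C2. On the right, the sulfur has lost its link to C8 through O7 and holds C2 directly. So C2-S9 forms and C8-O7 breaks. C2-C6 drops to a single bond, C6-C8 rises to a double bond, and O7-S9 rises to a double bond.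

For what comes next, by bond order is meant the Wiberg bond order in the IAO basis, by charge the IAO charge, at B3LYP-D3(BJ)/def2-SVP.

Now we have some questions to put. How stretched are the two bonds at the saddle point? Which one moves sooner? What happens to the charge on O7 and S9? And how high is the climb?

We start with the distances. The bond that breaks begins with C8-O7 measuring 1.42 Å at the reactant end of the path, and the bond that forms ends with C2-S9 measuring 1.84 Å at the product end of the path. Between these two ends, the optimised saddle structure has C2-S9 at 2.49 Å and C8-O7 at 2.01 Å at the transition state. It also has a single imaginary frequency of 352i cm-1, and of the stretching of the two forming and breaking bonds in the imaginary mode, C8-O7 makes up 84%.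

How far has each bond come? We see that C8-O7 has made 59% of its change in bond order at the transition state, while C2-S9 has made 33% of its change in bond order. As for the sequence, along the path C8-O7 changes before C2-S9. The step has a synchronicity of 0.72 at the transition state. The path has a single stage, and the saddle point is central.

What about the charges on the atoms of the sulfur-oxygen link? For O7 we set O7 with a charge of -0.56 e at the reactant end of the path beside O7 with a charge of -0.72 e at the transition state. For the sulfur we set S9 with a charge of 1.23 e at the reactant end of the path beside S9 with a charge of 1.46 e at the transition state.

That leaves the energies. What follows is free energy (low modes after Grimme, 1 atm) at ωB97M-V/def2-TZVP on geometries from B3LYP-D3(BJ)/def2-SVP in the gas phase, with each barrier counted from the minimum at the reactant end of the path, wherever nothing else is named. The climb comes out as a 35.7 kcal/mol barrier in free energy (low modes after Grimme, 1 atm) above the minimum at the reactant end of the path at ωB97M-V/def2-TZVP//B3LYP-D3(BJ)/def2-SVP in the gas phase. The step ends with a -10.5 kcal/mol reaction energy in free energy (low modes after Grimme, 1 atm) between the minima at the two ends of the path at ωB97M-V/def2-TZVP//B3LYP-D3(BJ)/def2-SVP in the gas phase.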